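`CC(=O)[C:6]#[N+:9][O-:4].COC[C:5]#[CH:1]`

An acetyl group sits on C6 and a methoxymethyl group on C5, while C1 carries a hydrogen, as the drawn reaction shows: `CC(=O)[C:6]#[N+:9][O-:4].COC[C:5]#[CH:1]>>COC[c:5]1[c:6](C(C)=O)[n:9][o:4][cH:1]1`. The step drawn here, read from left to right, is a 1,3-dipolar cycloaddition of a nitrile oxide to an alkyne.

The nitrile oxide, `CC(=O)[C:6]#[N+:9][O-:4]`, offers a chain of three reacting atoms: C6, N9 and O4. C6 is joined to N9 by a triple bond, N9 is joined to O4 by a single bond, and the drawing puts a positive formal charge on N9 and a negative one on O4. On its other side C6 holds the carbonyl carbon of the acetyl group, and that carbon bears a methyl group and the ketone oxygen. The alkyne, `COC[C:5]#[CH:1]`, is a terminal one, with its triple bond between C5 and C1. A methylene group links C5 to the ether oxygen, which carries a methyl group. The carbonyl group and the ether oxygen stand outside the set of reacting atoms.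

Two new bonds form: C6-C5 joins the carbon of the nitrile oxide to the inner carbon of the alkyne, and O4-C1 joins the oxygen of the nitrile oxide to the terminal carbon. C6-N9 and C5-C1 each give up their triple bond. At the saddle point C6, N9, O4, C1 and C5 form a ring of five atoms.

The product, `COC[c:5]1[c:6](C(C)=O)[n:9][o:4][cH:1]1`, is an isoxazole, a new five-membered ring with the acetyl group on C6, the methoxymethyl group on C5 and the hydrogen on C1, and the formal charges on N9 and O4 are gone.

Both barriers are electronic energies in the gas phase, counted from the separated molecules, on geometries from B3LYP-D3(BJ)/def2-SVP. Between B3LYP-D3(BJ)/def2-SVP and B3LYP-D3(BJ)/def2-TZVP this step's barrier moves by +3.2 kcal/mol: from 7.3 kcal/mol to 10.5 kcal/mol. Among the 107 steps of its class computed alike the median move is +2.8 kcal/mol; between +2.2 kcal/mol and +3.7 kcal/mol lie eight of ten: this step lies inside that span. In eight of ten or more of these steps the class's median, added to the barrier at B3LYP-D3(BJ)/def2-SVP, gave the barrier at B3LYP-D3(BJ)/def2-TZVP to within 0.9 kcal/mol: on a next step of the class computed alike allow for that much. This step's own sum, 10.1 kcal/mol, misses its barrier at B3LYP-D3(BJ)/def2-TZVP by 0.4 kcal/mol: within the allowance.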